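`N#Cc1ccc([N:1]=[N+:4]=[N-:8])cc1.[CH2:6]=[CH2:9]>>N#Cc1ccc([N:1]2[N:4]=[N:8][CH2:9][CH2:6]2)cc1`

`Fc1ccc([N:1]=[N+:4]=[N-:8])cc1.[CH2:6]=[CH2:9]>>Fc1ccc([N:1]2[N:4]=[N:8][CH2:9][CH2:6]2)cc1`

One class holds both reactions shown: taken from left to right as drawn, either one is a 1,3-dipolar cycloaddition of an azide to an alkene.

Both the 4-cyanophenyl member and the 4-fluorophenyl member start from ethene, whose carbon atoms C6 and C9 are joined by a double bond, and from an aryl azide, whose nitrogen chain runs N1, N4, N8, with N1 bonded to a benzene ring. The left-hand side of each reaction holds two molecules, and the azide chain carries a formal positive charge on N4 and a formal negative charge on N8. The right-hand side holds one molecule without formal charges, and that molecule contains a five-membered ring of N1, N4, N8, C9 and C6. Two bonds form, N1-C6 and N8-C9. N1-N4 drops to a single bond, and C6-C9 drops to a single bond as well, so the two molecules become one while every atom keeps its earlier neighbours. The one group that is changed stands on the benzene ring: a cyano group in the 4-cyanophenyl member, a fluorine atom in the 4-fluorophenyl member. On the left-hand side it stands para to the ring carbon bonded to N1 of the azide chain; on the right-hand side it stands para to the ring carbon bonded to N1 of the five-membered ring. On both sides the benzene ring lies between the group and N1, an atom whose bonds change.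

The reaction energies compared are electronic ones, for the gas phase; lower means more negative or less positive, and a lower member is named only where the two differ by more than 1.0 kcal/mol; the same structures, those optimised at B3LYP-D3(BJ)/def2-SVP, are used at both levels; both reaction energies are defined alike: the difference between the separate, relaxed molecules of the two sides, with the left-hand side subtracted. At M06-2X/def2-TZVP the 4-cyanophenyl member shows a reaction energy of -30.4 kcal/mol, the 4-fluorophenyl member one of -29.0 kcal/mol; the two differ by 1.4 kcal/mol, with the 4-cyanophenyl member the lower. Taken at ωB97M-V/def2-TZVP, the reaction energy is -32.4 kcal/mol in the 4-cyanophenyl member's case and -31.0 kcal/mol in the 4-fluorophenyl member's, so that the 4-cyanophenyl member lies 1.4 kcal/mol lower. The 4-fluorophenyl member's reaction energy less the 4-cyanophenyl member's equals the energy of an exchange on paper, in which the 4-fluorophenyl member's reaction runs forwards and the 4-cyanophenyl member's backwards. The shifts from M06-2X/def2-TZVP to ωB97M-V/def2-TZVP are -2.0 kcal/mol (the 4-cyanophenyl member) and -2.0 kcal/mol (the 4-fluorophenyl member): the difference stays at +1.4 kcal/mol, the same to the tenth. From 758 reactions of this class 837 pairs were formed and counted: 0.2 kcal/mol is the median size of a difference's change, 3.3 kcal/mol that of a reaction energy's shift; in eight pairs out of ten the change is 0.4 kcal/mol or less; ranking is possible at M06-2X/def2-TZVP for 538 pairs: at ωB97M-V/def2-TZVP the ranking comes out the same in 514, opposite in none, too close to call in 24; this pair was itself counted for the class. If a further pair from the class is to be judged, carry the difference at M06-2X/def2-TZVP over unchanged; eight times out of ten the difference at ωB97M-V/def2-TZVP lies within 0.4 kcal/mol of that; the ranking is kept in 514 of 538 ranked pairs; single reaction energies are shifted at least twice as much, 3.3 kcal/mol against 0.2 kcal/mol in the median; the accuracy of either level is not what these counts test. In this pair the difference is the same to the tenth at both settings, within the rule's 0.4 kcal/mol; at M06-2X/def2-TZVP as at ωB97M-V/def2-TZVP, the lower reaction energy belongs to the 4-cyanophenyl member.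

How often such an estimate holds was counted on some computed cases of the class; for further cases it may hold less often.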